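The groups on and next to the reacting atoms can be read from the drawing, `C/[CH:4]=[CH:2]\[CH:6](O)[OH:7]>>C[C@H:4]([OH:7])/[CH:2]=[CH:6]/O`. The class of this step gathers steps that start from one molecule, drawn from two public data sets and recomputed alike, in each of which, as here, a carbon-oxygen bond forms, a carbon-oxygen bond breaks, a carbon-carbon single bond becomes a double bond and a carbon-carbon double bond becomes a single bond. Membership goes by the changing bonds and by which of them share an atom, not by what else the molecule bears; the largest member has 10 non-hydrogen atoms. The reactant is a four-carbon chain with a methyl group at one end and two hydroxyl groups on the same carbon at the other. That carbon is C6: it bears O7, another hydroxyl group and one hydrogen, and it is joined to C2. C2 carries one hydrogen and is double-bonded to C4. C4 carries the methyl group and one hydrogen. Across the C2-C4 double bond, the methyl group and C6 stand cis as drawn. The hydroxyl group of O7 is the one that moves, taking its hydrogen with it from C6 over to C4. The C6-O7 bond breaks and the C4-O7 bond forms. C2-C4 drops to a single bond, and C6-C2 rises to a double bond. In the calculation, C4, C2, C6 and O7 form a ring of four atoms at the saddle point. The product has its new double bond between C2 and C6, with C4 and the remaining hydroxyl group trans across it as drawn. C4 now bears O7, the methyl group and one hydrogen, and is a stereocentre. Counted from the minimum at the reactant end of the path: electronic energies, gas phase, geometries from B3LYP-D3(BJ)/def2-SVP throughout. -0.9 kcal/mol: by so much this step's barrier moves from B3LYP/def2-SVP, 64.5 kcal/mol, to B3LYP-D3(BJ)/def2-SVP, 63.6 kcal/mol. Over 302 steps of the class, computed alike, that change has a median of -0.4 kcal/mol; its middle eight tenths run from -1.1 kcal/mol to +0.2 kcal/mol: this step lies inside that span. A small median move, -0.4 kcal/mol: the allowance is what to mind; what carries over to a next step computed alike is the barrier at B3LYP/def2-SVP plus the class's median, with an allowance of 0.7 kcal/mol, as an estimate of the barrier at B3LYP-D3(BJ)/def2-SVP: the sum lay that near in eight of ten or more of the steps counted. Taken as it is, this step's barrier at B3LYP/def2-SVP misses the one at B3LYP-D3(BJ)/def2-SVP by 0.9 kcal/mol; once the median is added the distance is 0.5 kcal/mol (the sum: 64.1 kcal/mol): within the allowance. This step is itself among the 302 steps counted.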